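How far along its path does the saddle point of this step lie, and where does that place it among the steps of its class?

At the reactant end of the path, before any bond has started to change, the molecule is the tetrazole `COC(=O)C[n:5]1[n:7][n:9][c:4](C)[n:2]1`. The whole step as drawn is `COC(=O)C[n:5]1[n:7][n:9][c:4](C)[n:2]1>>COC(=O)C[N-:5][N+:2]#[C:4]C.[N:7]#[N:9]`. The step drawn here, read from left to right, is a loss of dinitrogen from a 2,5-disubstituted tetrazole to a nitrile imine.

The reactant is a single five-membered ring of four nitrogens and one carbon. Going round it from the nitrogen that bears the side chain, the atoms stand in the sequence N5, N7, N9, C4, N2, and N2 closes back onto N5. C4, the one carbon of the ring, carries a methyl group. N5 carries a methylene group, and that methylene is joined to the carbonyl carbon of a methyl ester. N2, N7 and N9 carry no substituent. The two substituted ring atoms, C4 and N5, are both bonded to N2, and each is bonded to one atom of the remaining pair: C4 to N9, N5 to N7.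

Two bonds break: C4-N9 and N5-N7. These are the two ring bonds that tie N7 and N9 to the rest of the ring. With both gone the ring is open, and N7 and N9 leave as dinitrogen. No pair of atoms that stands apart in the reactant is bonded in the products, so the right-hand side of the arrow holds no new connection.

Two further bonds stay in place. C4-N2 is a ring bond in the tetrazole and the triple bond of the nitrile imine. N7-N9 is a ring bond in the tetrazole and the triple bond of dinitrogen. N2 and N5 stay bonded to each other, and the nitrile imine reads as a chain: methyl group, C4, N2, N5, methylene group, ester group. That product carries formal charges, plus on N2 and minus on N5, while the tetrazole as drawn and dinitrogen carry none. The methyl group stays on C4 and the methylene group stays on N5. The ester group stands one carbon away from N5, and none of its bonds is among those that change. Every ring atom stands at a bond that changes.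

How far have C4-N9 and N5-N7 come at the saddle point, and how does that compare across the class?

Energies are electronic, at B3LYP-D3(BJ)/def2-SVP in the gas phase, counted from the minimum at the reactant end of the path; how far a bond has come means the share made of its change in Wiberg bond order between the path's two ends. This step's barrier is 41.8 kcal/mol and its reaction energy +20.5 kcal/mol. At the saddle point C4-N9 measures 1.83 Å (bond order 0.50) and N5-N7 measures 2.14 Å (bond order 0.34). The 74 steps of its class, computed alike, have a median of 68% for how far the two breaking bonds have come at the saddle point, and eight of ten lie between 67% and 71%; here it is 68% on the mean: this step lies at that median. These steps split at their median reaction energy, +20.4 kcal/mol: the less uphill half has its saddle points at a median of 68%, the other half at 69%: within a point of each other: in this class the two halves do not part; this step is of the more uphill half. Three classes computed alike, in the order of their median reaction energies, each with that median and with the median of how far the bonds have come at its saddle points: a Curtius rearrangement, 165 steps: -47.7 kcal/mol, 35%; a cycloreversion of a primary ozonide to a carbonyl oxide and a carbonyl compound, 32 steps: -10.1 kcal/mol, 54%; this step's class, 74 steps: +20.4 kcal/mol, 68%. Within 3 points of the median of this step's class: there lie eight of ten or more of its steps, and so much a next step of the class has to allow for. At the more reliable ωB97M-V/def2-TZVP the median reaction energy for the Curtius rearrangement would be about -56 kcal/mol in place of -47.7 kcal/mol.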